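What has to happen to the bonds of this sulfur-containing ring when it gives up sulfur dioxide, and how far does the barrier of that step depend on the calculation behind it?

Let us begin with the reaction as drawn: `COc1ccccc1[C:8]1=[CH:3][CH2:4][O:9][S@@:6](=O)[CH2:7]1>>COc1ccccc1[C:8]([CH:3]=[CH2:4])=[CH2:7].O=[S:6]=[O:9]`.

As drawn, from left to right, this step is a retro-hetero-Diels-Alder loss of sulfur dioxide from a sultine to a diene.

Two bonds have to break, C7-S6 and C4-O9, and no pair of atoms that is unbonded in the reactant ends up bonded. So the work of this step lies in those two breaks and in changes of order along bonds that are already there.

Look at where the two breaking bonds sit. The reactant has a ring of six atoms, running from C8 to C3, C4, O9, S6 and C7, and then closing on C8. C7 is a methylene carbon between S6 and C8. C4 is a methylene carbon between C3 and O9. C3 carries one hydrogen and shares the ring's carbon-carbon double bond with C8. C8 carries a benzene ring, and that benzene ring has a methoxy group on the carbon next to the point of attachment. S6 is bonded to C7 and O9 and also carries a second oxygen outside the ring; as drawn, S6 is a stereocentre.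

In the same step, C7-C8 and C3-C4 each rise to a double bond, and C8-C3 drops to a single bond. The four carbons now form an open diene, with methylene ends at C7 and C4 and the methoxy-bearing benzene ring on C8. O9-S6 rises to a double bond, and S6 departs bearing only its two oxygens, with no bond to carbon.

Counted from the reactant at its lowest located minimum: electronic energies, gas phase, geometries from B3LYP-D3(BJ)/def2-SVP throughout.

The barrier of this step: 19.6 kcal/mol at B3LYP-D3(BJ)/def2-SVP; 15.6 kcal/mol at B3LYP-D3(BJ)/def2-TZVP; the move, -4.0 kcal/mol.

Among the 82 steps of its class computed alike the median move is -4.6 kcal/mol; between -5.3 kcal/mol and -3.2 kcal/mol lie eight of ten: this step lies inside that span.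

In eight of ten or more of these steps the class's median, added to the barrier at B3LYP-D3(BJ)/def2-SVP, gave the barrier at B3LYP-D3(BJ)/def2-TZVP to within 1.4 kcal/mol: on a next step of the class computed alike allow for that much.

On this step itself 19.6 kcal/mol with the median added gives 15.0 kcal/mol, 0.6 kcal/mol from the 15.6 kcal/mol at B3LYP-D3(BJ)/def2-TZVP: within that allowance; without the median added the miss is 4.0 kcal/mol; this step is one of the 82 steps counted.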